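I start with what is drawn. The reaction as drawn is `c1ccc([C:7]([C:9]2=[C:8]([CH3:1])CCC2)=[O:3])cc1>>c1ccc(/[C:7](=[C:9]2\CCC[C:8]2=[CH2:1])[OH:3])cc1`. On the left, C7 is a carbonyl carbon. It carries O3, a phenyl ring and C9. C9 is double-bonded to C8, and both sit in a five-membered carbocycle. C8 also carries the methyl carbon C1, and H1 is one of the hydrogens on C1. So the carbonyl group and the methyl group stand on neighbouring ring carbons. On the right, the former H1 sits on O3.

Now I read the changes off the drawing. H1-O3 forms. H1-C1 breaks. C1-C8 rises to a double bond. C9-C7 rises to a double bond. C8-C9 drops to a single bond. C7-O3 drops to a single bond. So C1 ends as a methylene end on the ring, and C7 ends bearing a hydroxyl group.

The step drawn here, read from left to right, is a [1,5] sigmatropic shift of hydrogen from a methyl group, cis to the carbonyl group, to the oxygen of an enone or enal, giving a dienol.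

The forecaster mistakenly reasoned that hydrogen would be a poor bridging atom between carbon and oxygen, when in fact hydrogen bridges well in such shifts. It expected the cyclic transition state to be costly as well. The forecaster thought that conjugation with the phenyl ring would lower the cost somewhat, but it guessed a high barrier all the same. The forecaster reasoned that the dienol would be less stable than the ketone, so the step would be uphill. An uphill step should place the transition state late. The forecaster assumed that one pericyclic rearrangement would couple the two bond changes. They should therefore run together, in one continuous stage.

I need two conventions before I walk the path. Energies are given in electronic energy at B3LYP-D3(BJ)/def2-SVP in the gas phase and a barrier is counted from the minimum at the reactant end of the path, unless something else is named. The bond orders are of Wiberg's kind, in the IAO basis.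

The atoms to watch are H1, C1 and O3. 9% of the way along the stretch of the path in which the bonds change, the electronic energy at B3LYP-D3(BJ)/def2-SVP in the gas phase lies 10.5 kcal/mol above the minimum at the reactant end of the path; H1-O3 measures 1.78 Å (bond order 0.06), H1-C1 measures 1.10 Å (0.86).

Where does the transition state lie? The transition state is reached at 44% of the stretch of the path in which the bonds change. As for its position, the blind forecast that the transition state would be late does not hold: early or late is judged here by the bond orders: on average the two forming and breaking bonds have come 54% of their way at the transition state (early under 40%, late over 60%), which makes it central; the place on the way, in per cent of the stretch, is a second measure.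

Now the height. The step has a barrier that comes to 30.7 kcal/mol above the minimum at the reactant end of the path, in electronic energy at ωB97M-V/def2-TZVP//B3LYP-D3(BJ)/def2-SVP in the gas phase. I set beside it a barrier that comes to 27.1 kcal/mol above the minimum at the reactant end of the path, in electronic energy at B3LYP-D3(BJ)/def2-SVP in the gas phase. The blind forecast of 39.0 kcal/mol for the barrier in electronic energy above the minimum at the reactant end of the path at B3LYP-D3(BJ)/def2-SVP in the gas phase proved 11.9 kcal/mol too high.

How do H1-C1 and H1-O3 stand at the transition state? H1-C1 and H1-O3 are about equally far along at the transition state. I follow each of the two along the stretch. H1-O3 has made half of its change by 43% of the stretch of the path in which the bonds change, and H1-C1 has made half of its change by 42% of that stretch. On the sequence, the blind forecast that the two bonds would change together along the path is left without a verdict here. The forecast that the path would run in one stage holds: along the path the bonds change in one stage.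

Now I go past the transition state and look at H1 again. 76% of the way along the stretch of the path in which the bonds change, the electronic energy at B3LYP-D3(BJ)/def2-SVP in the gas phase lies 17.9 kcal/mol above the minimum at the reactant end of the path; H1-O3 measures 0.99 Å (bond order 0.72), H1-C1 measures 1.73 Å (0.11). The path goes on beyond the point at 76% of that stretch: the energy there is still 6.5 kcal/mol above the minimum at the product end of the path. I close the step with a reaction energy of 11.4 kcal/mol between the minima at the two ends of the path, in electronic energy at B3LYP-D3(BJ)/def2-SVP in the gas phase.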